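`COC(=O)[C:8]#[N+:1][S-:7].C[C:4]1=[CH:6]C1`

The ester group sits on C8, N1 links C8 to S7, and S7 is the terminal atom with the formal negative charge. In the three-membered ring of the partner, C4 bears the methyl group, C6 bears a hydrogen, and these two atoms share the double bond, while a methylene carbon closes the ring. The reaction as drawn is `COC(=O)[C:8]#[N+:1][S-:7].C[C:4]1=[CH:6]C1>>COC(=O)[C:8]1=[N:1][S:7][C@@H:6]2C[C@:4]12C`. Two bonds form, C8-C4 and S7-C6. In the same step C4-C6 drops to a single bond, and C8-N1 drops from a triple to a double bond. The product holds a five-membered ring fused to a three-membered ring.

The step drawn here, read from left to right, is a 1,3-dipolar cycloaddition of a nitrile sulfide to an alkene.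

The forecaster reasoned that the double bond in the small ring was already bent toward its shape in the product. It reasoned that little distortion would be needed to reach the transition state. The forecaster expected both frontier interactions to be favourable. It expected a barrier on the order of those for the most reactive pairings of dipole and alkene. The reaction energy should be strongly negative. The forecaster reasoned that two pi bonds would give way to two sigma bonds. It argued that the double bond in the small ring would release extra energy on saturation. It thought the nitrile sulfide a high-energy dipole, and it expected this to add further to the drive.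

Unless something else is named, an energy here is an electronic energy at ωB97M-V/def2-TZVP on geometries from B3LYP-D3(BJ)/def2-SVP in the gas phase, and a barrier is counted from the separated molecules. The calculation finds a 6.0 kcal/mol barrier in electronic energy above the separated molecules at ωB97M-V/def2-TZVP//B3LYP-D3(BJ)/def2-SVP in the gas phase. The blind forecast of 8.0 kcal/mol for the barrier in electronic energy above the separated molecules at ωB97M-V/def2-TZVP//B3LYP-D3(BJ)/def2-SVP in the gas phase was 2.0 kcal/mol too high, which counts as a hit.

The same saddle point can now be read in other kinds of energy. Zero-point energy brings a 6.7 kcal/mol barrier in electronic energy with zero-point energy above the separated molecules at ωB97M-V/def2-TZVP//B3LYP-D3(BJ)/def2-SVP in the gas phase. Next comes a 6.4 kcal/mol barrier in enthalpy above the separated molecules at ωB97M-V/def2-TZVP//B3LYP-D3(BJ)/def2-SVP in the gas phase. The harmonic treatment of free energy yields an 18.5 kcal/mol barrier in free energy (harmonic, 1 atm) above the separated molecules at ωB97M-V/def2-TZVP//B3LYP-D3(BJ)/def2-SVP in the gas phase. Treating the low modes after Grimme yields a 19.3 kcal/mol barrier in free energy (low modes after Grimme, 1 atm) above the separated molecules at ωB97M-V/def2-TZVP//B3LYP-D3(BJ)/def2-SVP in the gas phase. The standard state of a free energy for dissolved species is unit molar concentration, where a gas is referred to unit pressure. On that footing the harmonic treatment has a 16.7 kcal/mol barrier in free energy (harmonic, 1 M) above the separated molecules at ωB97M-V/def2-TZVP//B3LYP-D3(BJ)/def2-SVP in the gas phase. The Grimme treatment of the low modes has a 17.4 kcal/mol barrier in free energy (low modes after Grimme, 1 M) above the separated molecules at ωB97M-V/def2-TZVP//B3LYP-D3(BJ)/def2-SVP in the gas phase.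

The geometries can also stay fixed while the method changes, and with the saddle point and the minima on both sides kept as optimised at B3LYP-D3(BJ)/def2-SVP, the barrier in electronic energy above the separated molecules in the gas phase comes to 2.2 kcal/mol at B3LYP-D3(BJ)/def2-SVP, 9.9 kcal/mol at B3LYP/6-31G(d), 5.3 kcal/mol at M06-2X/6-31G(d), 7.3 kcal/mol at M06-2X/def2-TZVP and 6.0 kcal/mol at ωB97M-V/def2-TZVP. Each shift can be stated against the level of the geometries. First, set against B3LYP-D3(BJ)/def2-SVP, B3LYP/6-31G(d)//B3LYP-D3(BJ)/def2-SVP raises the barrier, counted from the separated molecules, by 7.7 kcal/mol, both in electronic energy in the gas phase. Next, set against B3LYP-D3(BJ)/def2-SVP, M06-2X/6-31G(d)//B3LYP-D3(BJ)/def2-SVP raises the barrier, counted from the separated molecules, by 3.1 kcal/mol, both in electronic energy in the gas phase. Then, set against B3LYP-D3(BJ)/def2-SVP, M06-2X/def2-TZVP//B3LYP-D3(BJ)/def2-SVP raises the barrier, counted from the separated molecules, by 5.1 kcal/mol, both in electronic energy in the gas phase.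

For acetonitrile, going from the gas phase to a conductor-like polarizable continuum model of acetonitrile at B3LYP-D3(BJ)/def2-SVP, in electronic energy, raises the barrier, counted from the separated molecules, by 1.4 kcal/mol, and going from the gas phase to the SMD (solvation model based on density) continuum model of acetonitrile at B3LYP-D3(BJ)/def2-SVP, in electronic energy, raises the barrier, counted from the separated molecules, by 2.6 kcal/mol. For toluene, going from the gas phase to a conductor-like polarizable continuum model of toluene at B3LYP-D3(BJ)/def2-SVP, in electronic energy, moves the barrier, counted from the separated molecules, by 0.8 kcal/mol, which counts as about the same, and going from the gas phase to the SMD (solvation model based on density) continuum model of toluene at B3LYP-D3(BJ)/def2-SVP, in electronic energy, raises the barrier, counted from the separated molecules, by 2.6 kcal/mol.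

There remains the place where the step leads. The path has a reaction energy in electronic energy between the minima at the two ends of the path at B3LYP-D3(BJ)/def2-SVP in the gas phase that comes to -65.3 kcal/mol. The step has a reaction energy in electronic energy between the minima at the two ends of the path at ωB97M-V/def2-TZVP//B3LYP-D3(BJ)/def2-SVP in the gas phase that comes to -77.3 kcal/mol. The calculation shows a reaction energy in electronic energy between the separate, relaxed molecules of the two sides at ωB97M-V/def2-TZVP//B3LYP-D3(BJ)/def2-SVP in the gas phase that comes to -83.2 kcal/mol. The blind forecast of -65.0 kcal/mol for the reaction energy in electronic energy between the separate, relaxed molecules of the two sides at ωB97M-V/def2-TZVP//B3LYP-D3(BJ)/def2-SVP in the gas phase was 18.2 kcal/mol too high.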